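As drawn, `[N-:8]=[N+:7]=[O:5].CC(C)O[CH:6]=[CH2:1]>>CC(C)O[C@@H:6]1[O:5][N:7]=[N:8][CH2:1]1` puts an isopropoxy group on C6, while C1, the other alkene carbon, is a bare methylene end. In the other partner, O5 and N8 are the two ends of a three-atom chain with N7 at its centre. Two bonds form, O5-C6 and N8-C1, and a ring of five atoms closes; C6-C1 drops to a single bond, as does O5-N7. The step drawn here, read from left to right, is a 1,3-dipolar cycloaddition of nitrous oxide to an alkene.

The forecaster reasoned that nitrous oxide would be a reluctant partner because its linear chain would have to bend and give up delocalization energy on the way to the cyclic transition state. The forecaster thought the isopropoxy group would push electron density onto C1 and make the step easier than with a plain alkene. For the overall balance, two new bonds should pay for the lost alkene pi bond and for the delocalization given up in nitrous oxide. The forecaster expected a downhill reaction in which the weak nitrogen-oxygen single bond of the ring would cost energy. The two oxygens on C6 should add some stabilization.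

Now the energies. Here the level is ωB97M-V/def2-TZVP//B3LYP-D3(BJ)/def2-SVP in the gas phase, energies are told in electronic energy and a barrier is measured from the separated molecules, save where something else is named. For the saddle point, the calculation finds a 26.0 kcal/mol barrier above the separated molecules, in electronic energy at ωB97M-V/def2-TZVP//B3LYP-D3(BJ)/def2-SVP in the gas phase. The blind forecast of 26.0 kcal/mol for the barrier in electronic energy above the separated molecules at ωB97M-V/def2-TZVP//B3LYP-D3(BJ)/def2-SVP in the gas phase turned out exactly right, which counts as a hit.

That figure is a bare electronic energy. Zero-point energy is the vibrational energy that a molecule keeps even in its lowest vibrational state. With that term included, the computed value is a 26.7 kcal/mol barrier above the separated molecules, in electronic energy with zero-point energy at ωB97M-V/def2-TZVP//B3LYP-D3(BJ)/def2-SVP in the gas phase. Enthalpy comes next, with a 26.0 kcal/mol barrier above the separated molecules, in enthalpy at ωB97M-V/def2-TZVP//B3LYP-D3(BJ)/def2-SVP in the gas phase. Free energy brings a 36.7 kcal/mol barrier above the separated molecules, in free energy (harmonic, 1 atm) at ωB97M-V/def2-TZVP//B3LYP-D3(BJ)/def2-SVP in the gas phase. Changing how the low modes are handled yields a 37.5 kcal/mol barrier above the separated molecules, in free energy (low modes after Grimme, 1 atm) at ωB97M-V/def2-TZVP//B3LYP-D3(BJ)/def2-SVP in the gas phase. A change of standard state yields a 34.8 kcal/mol barrier above the separated molecules, in free energy (harmonic, 1 M) at ωB97M-V/def2-TZVP//B3LYP-D3(BJ)/def2-SVP in the gas phase, and both changes at once yield a 35.6 kcal/mol barrier above the separated molecules, in free energy (low modes after Grimme, 1 M) at ωB97M-V/def2-TZVP//B3LYP-D3(BJ)/def2-SVP in the gas phase.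

So far every count has begun at the separated molecules. The two partners also form a complex, which offers a second zero. From there the calculation has a 29.0 kcal/mol barrier above the complex of the two partners, in electronic energy at ωB97M-V/def2-TZVP//B3LYP-D3(BJ)/def2-SVP in the gas phase. The same zero brings a 31.0 kcal/mol barrier above the complex of the two partners, in free energy (low modes after Grimme, 1 M) at ωB97M-V/def2-TZVP//B3LYP-D3(BJ)/def2-SVP in the gas phase. Counted from the complex of the two partners the barrier in electronic energy at B3LYP-D3(BJ)/def2-SVP in the gas phase is 4.2 kcal/mol higher than counted from the separated molecules. The depth of the complex is no sharp number here: in a double-zeta basis close partners borrow each other's basis functions, and that lowers both the complex and the transition state by a few kcal/mol against the separated molecules.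

The path ends at the ring `CC(C)O[C@H]1CN=NO1`. The reaction has a -15.7 kcal/mol reaction energy between the separate, relaxed molecules of the two sides, in electronic energy at ωB97M-V/def2-TZVP//B3LYP-D3(BJ)/def2-SVP in the gas phase. The blind forecast of -14.0 kcal/mol for the reaction energy in electronic energy between the separate, relaxed molecules of the two sides at ωB97M-V/def2-TZVP//B3LYP-D3(BJ)/def2-SVP in the gas phase turned out 1.7 kcal/mol too high, which counts as a hit. The path has a -12.8 kcal/mol reaction energy between the minima at the two ends of the path, in electronic energy at ωB97M-V/def2-TZVP//B3LYP-D3(BJ)/def2-SVP in the gas phase. The same path has a -6.3 kcal/mol reaction energy between the minima at the two ends of the path, in electronic energy at B3LYP-D3(BJ)/def2-SVP in the gas phase.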